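`CCC[C:10]1=[C:8](C#N)[C:1](=[O:7])[C:5](=[O:9])[O:4]1>>CCC[C:10]([C:8](C#N)=[C:1]=[O:7])=[O:4].[C-:5]#[O+:9]`

`COc1cccc([C:10]2=[C:8](C#N)[C:1](=[O:7])[C:5](=[O:9])[O:4]2)c1>>COc1cccc([C:10]([C:8](C#N)=[C:1]=[O:7])=[O:4])c1.[C-:5]#[O+:9]`

Each of the two reactions drawn here, read from left to right, is a loss of carbon monoxide from a furan-2,3-dione to an alpha-oxoketene.

Same in the propyl member and the 3-methoxyphenyl member: the reactant is a five-membered ring with one oxygen in it. Going round, the ring runs O4, C5, C1, C8, C10 and back to O4. C5 and C1 are neighbouring carbonyl carbons, carrying O9 and O7. C8 bears the cyano group and is double-bonded to C10.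

Two bonds break, O4-C5 and C5-C1, and the drawing has none forming. That takes C5 out of the ring with its O9 attached, and what is left is an open chain. Along that chain, O4-C10 rises to a double bond, C8-C10 drops to a single bond, and C1-C8 rises to a double bond; in the piece that leaves, C5-O9 rises to a triple bond.

Products: carbon monoxide, made of C5 and O9, and an open-chain ketene. In the ketene, C8 holds the cyano group, C1 with its O7, and C10, now a ketone carbon with O4.

The one change is the group on C10: a straight propyl chain in the propyl member, and in the 3-methoxyphenyl member a benzene ring joined through one ring carbon, with the methoxy group meta to that link. Neither breaking bond touches C10. It is bonded to O4, one end of O4-C5, and it carries O4-C10 and C8-C10. The group stays on C10 in the ketene product.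

The geometries come from B3LYP-D3(BJ)/def2-SVP for both levels; electronic energy and the gas phase hold for every barrier here; a gap is called only where it is larger than 1.0 kcal/mol; either member's barrier starts from the reactant at its lowest located minimum.

At B3LYP-D3(BJ)/def2-SVP, the propyl member has a barrier of 28.5 kcal/mol and the 3-methoxyphenyl member one of 33.3 kcal/mol, a gap of 4.8 kcal/mol with the propyl member as the lower.

At B3LYP-D3(BJ)/def2-TZVP the calculation gives 24.6 kcal/mol for the propyl member and 29.5 kcal/mol for the 3-methoxyphenyl member; the gap is 4.9 kcal/mol, and the lower barrier is the propyl member's.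

The change from B3LYP-D3(BJ)/def2-SVP to B3LYP-D3(BJ)/def2-TZVP moves the propyl member's barrier by -3.9 kcal/mol and the 3-methoxyphenyl member's by -3.8 kcal/mol; taken as the 3-methoxyphenyl member's barrier less the propyl member's, the gap is +4.8 kcal/mol at B3LYP-D3(BJ)/def2-SVP and +4.9 kcal/mol at B3LYP-D3(BJ)/def2-TZVP, a move of 0.1 kcal/mol.

Across 345 counted pairs of 238 reactions in this class, barriers move by 3.4 kcal/mol in the median, gaps by 0.2 kcal/mol, each taken without its sign; in eight of ten pairs the gap moves by 0.7 kcal/mol at most; the order that is called at B3LYP-D3(BJ)/def2-SVP, in 196 pairs, stands at B3LYP-D3(BJ)/def2-TZVP in 179, is turned round in none and is too close to call in 17; this pair is one of those counted.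

Where a further pair of the class comes in, the gap at B3LYP-D3(BJ)/def2-TZVP is usually found within 0.7 kcal/mol of the gap at B3LYP-D3(BJ)/def2-SVP; the barriers themselves move at least twice as far: 3.4 kcal/mol in the median against 0.2 kcal/mol; how true either level is lies outside these numbers.

Worked on this pair: a move of 0.1 kcal/mol, within the 0.7 kcal/mol that eight of ten keep; the propyl member has the lower barrier at B3LYP-D3(BJ)/def2-SVP and at B3LYP-D3(BJ)/def2-TZVP alike: the order holds.

How often such an estimate holds was counted on some computed cases of the class; for further cases it may hold less often.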